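On both sides of the step every bond stays in place, and start and end are drawn alike, in `[c:1]1([c:3]2c(cc[c:2]1[F:5])c(c(C(NC1CC1)=O)nn2)N)-[c:4]1[cH:7]c(OC)nn[c:6]1OC` (compound P) as in `[cH:13]1[c:14]2[c:15](-[c:11]3[cH:9]c(F)cc[c:16]3[O:12]C)[c:10](F)cnc2[nH]c1C1=CCN([C@H]2CC[C@H](CC2)C(=O)O)CC1` (compound Q). In each the step is the passage of two joined aromatic rings through a common plane. The axis C1-C4 joins a benzene ring, fused to a six-membered ring with two adjacent nitrogens, to a separate six-membered ring that also holds two adjacent nitrogens. The axis C11-C15 joins a benzene ring to a pyridine ring fused to a five-membered ring. The neural network potential OrbMol v2 supplied energies and structures. Of the four atoms beside the axis of compound P, C2 bears a fluorine, C3 belongs to a fused ring, C6 bears a methoxy group and C7 bears a hydrogen. Next to the axis of compound Q, C16 bears a methoxy group, C9 bears a hydrogen, C10 bears a fluorine and C14 belongs to a fused ring. Each axis thus has one fluorine, one methoxy group, one hydrogen and one fused ring atom beside it, with the fluorine and the fused ring atom sharing a ring. The places differ in the fused ring: C3 lies in a six-membered ring and is bonded to a nitrogen, whereas C14 lies in a five-membered ring and is bonded to the carbon bearing H13. Farther out, compound P carries an amino group and a cyclopropyl amide, and compound Q carries a six-membered nitrogen ring with one double bond, linked to a cyclohexane carboxylic acid. The molecules differ in more than the groups next to the axis. At the saddle point C2 of compound P faces C7 and C3 faces C6. At the transition state the twist of one ring against the other of compound P comes to 12°; it is about 65° in the first minimum and about 70° in the second minimum. Where C2 of compound P passes C7, F5···H7 closes to 1.96 Å in the transition structure. Going through the plane brings C16 of compound Q past C14 and C9 past C10. The twist of one ring against the other of compound Q is about 55° in the first minimum, 1° in the transition structure and about 55° in the second minimum. At the transition state, where C16 of compound Q meets C14, O12···H13 is down to 1.98 Å. Each molecule has a single computed saddle point here, and others may exist. Each of these geometries carries an energy. Gas-phase electronic energy is meant, counted from the first minimum. The first turn climbs to a saddle point 25.8 kcal/mol above the start for compound P, and the second crosses a 16.6 kcal/mol barrier for compound Q. A single starting conformer stands behind each barrier. The end of compound P lies at 0.1 kcal/mol against the start, which counts as level; end minus start of compound Q is 0.0 kcal/mol, too little to call one the lower. The potential imitates ωB97M-V/def2-TZVPD. Placing the two saddle points on one scale gives the comparison. Compound P has the higher barrier, 9.2 kcal/mol above that of compound Q.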